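Start with the groups as drawn on the two partners, the ketene `CC[C:2](=[C:5]=[O:4])[C:7](C)=[O:8]` and the aldehyde `FC(F)(F)[CH:1]=[O:6]`. The ketene carries an ethyl group on C2 and a methyl group on C7. The aldehyde carries a trifluoromethyl group on its carbonyl carbon, C1. In the other member the aldehyde is formaldehyde, `[CH2:1]=[O:6]`, and hydrogen stands on C1. Apart from that one group, the two reactions are drawn alike.

The whole step, drawn for the trifluoromethyl member, is `CC[C:2](=[C:5]=[O:4])[C:7](C)=[O:8].FC(F)(F)[CH:1]=[O:6]>>CC[C:2]1=[C:7](C)[O:8][C@@H:1](C(F)(F)F)[O:6][C:5]1=[O:4]`. Two bonds form, O8-C1 and C5-O6. C1-O6 drops to a single bond, O8-C7 drops to a single bond, C2-C5 drops to a single bond, and C7-C2 rises to a double bond. The product is the ring compound `CC[C:2]1=[C:7](C)[O:8][C@@H:1](C(F)(F)F)[O:6][C:5]1=[O:4]`, a six-membered ring with two oxygens in it. The changed group therefore sits directly on an atom that gains a bond, and right next to O6, the other aldehyde atom that gains one.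

The forecaster reasoned that the trifluoromethyl group would pull electron density from C1 and make it a much better acceptor for O8. The forecaster thought the same group would make O6 a poorer donor toward C5. It reasoned that C5 would be electrophilic enough to take even a weakened oxygen, and the forecaster expected only a small penalty there. The forecaster concluded that the gain at C1 would outweigh that penalty and give the trifluoromethyl aldehyde the lower barrier.

The level is ωB97M-V/def2-TZVP//B3LYP-D3(BJ)/def2-SVP in the gas phase and the energies are given in electronic energy, unless something else is named; a barrier is counted from the separated molecules. The blind forecast that the trifluoromethyl member would have the lower barrier holds: the barrier in electronic energy above the separated molecules at ωB97M-V/def2-TZVP//B3LYP-D3(BJ)/def2-SVP in the gas phase for the hydrogen member, 6.7 kcal/mol, is higher than that for the trifluoromethyl member, 4.0 kcal/mol. In the calculation, the barrier in electronic energy above the separated molecules at ωB97M-V/def2-TZVP//B3LYP-D3(BJ)/def2-SVP in the gas phase of the trifluoromethyl member lies 2.7 kcal/mol below that of the hydrogen member. The blind forecast of 2.5 kcal/mol for the gap by which the trifluoromethyl member would lie below the other, both barriers taken in electronic energy above the separated molecules at ωB97M-V/def2-TZVP//B3LYP-D3(BJ)/def2-SVP in the gas phase, came out 0.2 kcal/mol too small, which counts as a hit.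

Now the two transition states, one bond at a time. By bond order is meant the Wiberg bond order in the IAO basis, by charge the IAO charge, at B3LYP-D3(BJ)/def2-SVP. The group stands on C1. The bond to ask about now is O8-C1. The share of its change in bond order that O8-C1 has made at the transition state of the trifluoromethyl member, 28%, is larger than that at the transition state of the hydrogen member, 18%. On the ketene side, including the other new bond, the two members are about the same in the share of its change in bond order that C5-O6 has made, the charge on O8 and the charge on C5, all at the transition state. At the transition state of the hydrogen member, O8-C1 and C5-O6 are about equally far along.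

That leaves the two aldehyde atoms, C1 and O6. The charge on C1 at the transition state of the hydrogen member, 0.17 e, is more negative than that at the transition state of the trifluoromethyl member, 0.24 e. For the oxygen, the charge on O6 at the transition state of the hydrogen member, -0.41 e, is more positive than that at the transition state of the trifluoromethyl member, -0.44 e. As for the place of the saddle point on the path, the transition state is early in both members.

The step ends at the closed ring, and there the reaction energy in electronic energy between the separate, relaxed molecules of the two sides at ωB97M-V/def2-TZVP//B3LYP-D3(BJ)/def2-SVP in the gas phase for the trifluoromethyl member, -34.3 kcal/mol, is higher than that for the hydrogen member, -36.1 kcal/mol. Finally, the calculation adds that the barrier in electronic energy above the separated molecules at B3LYP-D3(BJ)/def2-SVP in the gas phase for the hydrogen member, 2.4 kcal/mol, is higher than that for the trifluoromethyl member, -1.3 kcal/mol.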